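`Br[C:4]#[N+:1][O-:2].CN(Cc1ccccc1)[C:5]#[N:3]`

Two new bonds, C4-N3 and O2-C5, have to be made in the reaction `Br[C:4]#[N+:1][O-:2].CN(Cc1ccccc1)[C:5]#[N:3]>>CN(Cc1ccccc1)[c:5]1[o:2][n:1][c:4](Br)[n:3]1`. In `[O-:2][N+:1]#[C:4]Br`, C4 carries the bromine and is triply bonded to N1, and N1 in turn carries O2; N1 bears the formal positive charge and O2 the formal negative one. In `CN([C:5]#[N:3])Cc1ccccc1`, C5 is triply bonded to N3 and carries the nitrogen with the methyl and benzyl groups. C4 and O2 are the two ends of the three-atom chain C4, N1, O2 in the one molecule; N3 and C5 are the two atoms of the cyano group in the other. The new bond C4-N3 joins the carbon end of that chain to the nitrogen of the cyano group, and the new bond O2-C5 joins its oxygen end to the cyano carbon. The product `CN(Cc1ccccc1)[c:5]1[n:3][c:4](Br)[n:1][o:2]1` holds a five-membered ring that runs C5, O2, N1, C4, N3 and back to C5, with the bromine still on C4 and that same nitrogen still on C5. C4-N1 and N3-C5, each drawn as a triple bond on the left, both stand inside this ring on the right. Every atom of the two reactants is found in the product.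

The step drawn here, read from left to right, is a 1,3-dipolar cycloaddition of a nitrile oxide to a cyano group.

The drawing shows both new bonds under one arrow; the height of the step and the place of its transition state have to come from the calculation. Energies and bond orders now enter the account. Unless something else is named, barriers are counted from the complex of the two partners and given in electronic energy, in the gas phase, at B3LYP-D3(BJ)/def2-SVP. Bond orders are Wiberg bond orders in the IAO basis.

For the pairs C4, N3 and O2, C5, the calculation finds that at 1% of the stretch of the path in which the bonds change, the electronic energy at B3LYP-D3(BJ)/def2-SVP in the gas phase is 10.4 kcal/mol above the complex of the two partners, with C4-N3 at 2.31 Å (bond order 0.09), O2-C5 at 2.72 Å (0.05).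

How high is the barrier? The calculation gives a 14.2 kcal/mol barrier at B3LYP-D3(BJ)/def2-SVP in the gas phase, in electronic energy, above the complex of the two partners. Beside it stands a 17.1 kcal/mol barrier at ωB97M-V/def2-TZVP//B3LYP-D3(BJ)/def2-SVP in the gas phase, in electronic energy, above the complex of the two partners.

Where does the transition state lie? The transition state is reached at 21% of the stretch of the path in which the bonds change. How far have the two forming bonds changed at that saddle point? At the transition state the two forming bonds stand, on average, at 18% of their change in bond order; under 40% counts as early and over 60% as late, so it is early; the per cent of the stretch measures something else, the place on the way.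

Do C4-N3 and O2-C5 change together or one after the other? Along the path O2-C5 lags behind C4-N3. C4-N3 is half changed at 37% of the stretch of the path in which the bonds change, and O2-C5 is half changed at 66% of that stretch. Along the path the bonds change in one stage.

Again for C4 with N3 and O2 with C5, at 77% of the stretch of the path in which the bonds change, the electronic energy at B3LYP-D3(BJ)/def2-SVP in the gas phase is 26.4 kcal/mol below the complex of the two partners, with C4-N3 at 1.41 Å (bond order 1.12), O2-C5 at 1.82 Å (0.70). From the point at 77% of that stretch the energy has 35.5 kcal/mol yet to fall to the minimum at the product end of the path. The step as a whole comes out with a -61.9 kcal/mol reaction energy at B3LYP-D3(BJ)/def2-SVP in the gas phase, in electronic energy, between the minima at the two ends of the path.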